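`N#Cc1cccc([C@H:7]2[CH:6]=[CH:1][CH2:3][N:2]=[N:4]2)c1`

Read as drawn, the ring carbon C7 bears a phenyl group with a cyano group in the meta position, while the ring carbon C3 bears two hydrogens and no substituent, and each of these carbons is bonded to one nitrogen of the pair N2 and N4: `N#Cc1cccc([C@H:7]2[CH:6]=[CH:1][CH2:3][N:2]=[N:4]2)c1>>N#Cc1cccc(/[CH:7]=[CH:6]\[CH:1]=[CH2:3])c1.[N:2]#[N:4]`. The step drawn here, read from left to right, is a retro-Diels-Alder loss of dinitrogen from a 3,6-dihydropyridazine to a diene. The reactant `N#Cc1cccc([C@H:7]2[CH:6]=[CH:1][CH2:3][N:2]=[N:4]2)c1` holds a six-membered ring of four carbons and two nitrogens, which runs C7, C6, C1, C3, N2, N4 and back to C7. Its two double bonds are C6-C1 and N2-N4. C7 carries one hydrogen beside the aryl group and is the one stereocentre of the molecule, drawn with a defined configuration. C6 and C1 each carry one hydrogen and no other substituent. The cyano group stands on the aryl ring, outside the six-membered ring, and none of its bonds is on the list of those that change. Two bonds break, C7-N4 and C3-N2, and these are the two carbon-nitrogen bonds of the ring. N2 and N4 leave as `[N:2]#[N:4]`, in which N2-N4, drawn double in the reactant, is drawn triple. C7-C6 rises to a double bond, C1-C3 rises to a double bond, and C6-C1 drops to a single bond. The diene `[CH2:3]=[CH:1]/[CH:6]=[CH:7]\c1cccc(C#N)c1` is an open chain: C7, with its aryl group and one hydrogen, is no longer a stereocentre, the new C7-C6 double bond is drawn Z, and C3 is a methylene end. The geometries come from B3LYP-D3(BJ)/def2-SVP; the barriers, electronic energies in the gas phase, count from the reactant at its lowest located minimum. The barrier of this step: 11.7 kcal/mol at M06-2X/def2-TZVP; 13.3 kcal/mol at ωB97M-V/def2-TZVP; the move, +1.6 kcal/mol. Of its class 326 steps are computed alike: for them that move has a median of +1.1 kcal/mol, and eight of ten lie between +0.9 kcal/mol and +1.5 kcal/mol: this step lies over the upper end of that span. What to allow for on a next step of this class computed alike: 0.4 kcal/mol around the barrier at M06-2X/def2-TZVP with the class's median added, as in eight of ten or more of these steps. For this step the sum is 12.8 kcal/mol and the barrier at ωB97M-V/def2-TZVP 13.3 kcal/mol: 0.5 kcal/mol apart, outside the allowance.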